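Which bonds have to be made and broken in `C/[CH:7]=[CH:9]/c1cccc(Cl)c1.C[C:4](=[O:10])[O:2][OH:5]>>C[C@H:7]1[C@H:9](c2cccc(Cl)c2)[O:5]1.C[C:4]([OH:10])=[O:2]`? C7-O5, C9-O5 and H5-O10 form, while O5-H5 and O5-O2 break. C7-C9 drops to a single bond. O2-C4 rises to a double bond, and C4-O10 drops to a single bond.

What do the atoms become? C7 carries the methyl group and C9 the chlorophenyl ring. O5 ends up joined to both of these carbons, so a three-membered ring closes in `C[C@@H:7]1[O:5][C@H:9]1c1cccc(Cl)c1`. H5 passes from O5 to O10, and the rest of the peracid becomes `CC(=O)O`. The step drawn here, read from left to right, is an epoxidation of an alkene by a peracid (the Prilezhaev reaction).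

On which geometries do the energies stand? The saddle point and the minima on both sides were optimised at B3LYP-D3(BJ)/def2-SVP, and every other level here is a single point on those geometries.

Two questions stay open at this point. How high is the saddle point above the separated molecules, and how does that height depend on the level? Here the level is B3LYP-D3(BJ)/def2-SVP in the gas phase, energies are told in electronic energy and a barrier is measured from the separated molecules, save where something else is named.

Which way does each single point take the barrier, and by how much? Begin with the two levels whose names open like that of the geometry's own. For the first of them, in electronic energy in the gas phase, the change from B3LYP-D3(BJ)/def2-SVP to B3LYP/6-31G(d)//B3LYP-D3(BJ)/def2-SVP raises the barrier, counted from the separated molecules, by 3.0 kcal/mol. For the second, in electronic energy in the gas phase, the change from B3LYP-D3(BJ)/def2-SVP to B3LYP-D3(BJ)/def2-TZVP//B3LYP-D3(BJ)/def2-SVP raises the barrier, counted from the separated molecules, by 1.4 kcal/mol.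

The next two levels share one functional name and come one basis set after the other. In electronic energy in the gas phase, the change from B3LYP-D3(BJ)/def2-SVP to M06-2X/6-31G(d)//B3LYP-D3(BJ)/def2-SVP raises the barrier, counted from the separated molecules, by 13.6 kcal/mol. In electronic energy in the gas phase, the change from B3LYP-D3(BJ)/def2-SVP to M06-2X/def2-TZVP//B3LYP-D3(BJ)/def2-SVP raises the barrier, counted from the separated molecules, by 15.8 kcal/mol. One level remains, with a name of its own: in electronic energy in the gas phase, the change from B3LYP-D3(BJ)/def2-SVP to ωB97M-V/def2-TZVP//B3LYP-D3(BJ)/def2-SVP raises the barrier, counted from the separated molecules, by 12.2 kcal/mol.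

What, then, are the barriers themselves, in the same order of levels and opening with the geometry's own? With the saddle point and the minima on both sides kept as optimised at B3LYP-D3(BJ)/def2-SVP, the barrier in electronic energy above the separated molecules in the gas phase comes to 11.0 kcal/mol at B3LYP-D3(BJ)/def2-SVP, 14.0 kcal/mol at B3LYP/6-31G(d), 12.4 kcal/mol at B3LYP-D3(BJ)/def2-TZVP, 24.6 kcal/mol at M06-2X/6-31G(d), 26.8 kcal/mol at M06-2X/def2-TZVP and 23.2 kcal/mol at ωB97M-V/def2-TZVP.

What separates the two sides of the step once all molecules are relaxed? The calculation arrives at a reaction energy that comes to -48.1 kcal/mol between the separate, relaxed molecules of the two sides, in electronic energy at B3LYP-D3(BJ)/def2-SVP in the gas phase. The next two single points yield a reaction energy that comes to -46.3 kcal/mol between the separate, relaxed molecules of the two sides, in electronic energy at B3LYP/6-31G(d)//B3LYP-D3(BJ)/def2-SVP in the gas phase and a reaction energy that comes to -45.3 kcal/mol between the separate, relaxed molecules of the two sides, in electronic energy at B3LYP-D3(BJ)/def2-TZVP//B3LYP-D3(BJ)/def2-SVP in the gas phase. Then come a reaction energy that comes to -54.6 kcal/mol between the separate, relaxed molecules of the two sides, in electronic energy at M06-2X/6-31G(d)//B3LYP-D3(BJ)/def2-SVP in the gas phase and a reaction energy that comes to -53.7 kcal/mol between the separate, relaxed molecules of the two sides, in electronic energy at M06-2X/def2-TZVP//B3LYP-D3(BJ)/def2-SVP in the gas phase. The remaining entry is a reaction energy that comes to -50.9 kcal/mol between the separate, relaxed molecules of the two sides, in electronic energy at ωB97M-V/def2-TZVP//B3LYP-D3(BJ)/def2-SVP in the gas phase.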